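A: Both sides of the step share every bond: nothing forms, nothing breaks, and start and end are drawn alike. Take `[NH:9]([c:8]1[c:3]([n+]([O-])c2ccc(cc2[n+]1[O-])C(F)(F)F)C#N)[C:2]([c:1]1[o:7]cc[cH:4]1)=[O:6]`, molecule A. Beside it stands `FC(F)(F)c1[c:11]([NH:13][C:12](=[O:10])[CH2:15]c2c3ccccc3n(OCCC)c2)cccc1`, molecule B.

B: What kind of step do they share?

A: In each the step is a turn about the bond from carbon to nitrogen in an N-aryl amide. The moving part reads alike in the two drawings. A carbonyl carbon is bonded to a nitrogen that carries a hydrogen and a ring carbon. In molecule A the axis is C2-N9, with O6 on C2, and H9 and C8 on N9. In molecule B the axis is C12-N13, with O10 on C12, and H13 and C11 on N13.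

B: The neighbours differ. In molecule A, C2 carries a furan ring directly, and its oxygen O7 sits on C1, the ring atom bonded to C2. C8 belongs to a quinoxaline dioxide, with a cyano group on C3. In molecule B, C12 carries a methylene, C15, which leads to an indole with a propoxy group on its nitrogen. C11 belongs to a benzene ring with a trifluoromethyl group on the neighbouring carbon.

A: The origin of both energies and geometries is OrbMol v2 (a neural network potential). Let us begin with the first drawing. In the first minimum C8 of molecule A stands on the side of O6, and in the second minimum H9 does. The torsion angle O6-C2-N9-H9 of molecule A moves from about 175° through 68° in the transition structure to about 15°. The torsion O6-C2-N9-C8 of molecule A goes from about -10° in the first minimum to -74° in the transition state and to about -155° in the second minimum.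

B: What happens at the axis itself?

A: C2-N9 of molecule A reads 1.47 Å at the saddle, against 1.39 Å in the first minimum and 1.41 Å in the second minimum. The angle sum at N9 of molecule A goes from 360° in the first minimum to about 350° at the saddle and to 359° in the second minimum. C2-O6 of molecule A goes from 1.21 Å in the first minimum to 1.20 Å at the saddle point and to 1.21 Å in the second minimum. At the saddle point C8 and H9 of molecule A straddle the carbonyl plane and lean toward O6.

B: Where does the furan oxygen go relative to the amide hydrogen?

A: At the transition state H9···O7 of molecule A comes to 3.3 Å; it is 2.3 Å in the first minimum and 3.7 Å in the second minimum.

B: Does anything else move?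

A: A turn about C8-N9 of molecule A comes with the motion. The twist about C8-N9 (zero when flat) of molecule A goes from about 60° in the first minimum to about 25° at the saddle and to about 35° in the second minimum. The departure from flat about C2-C1 of molecule A moves from about 0° through about 10° in the transition structure to about 10°.

B: What does the step cost?

A: The zero is the starting minimum, in gas-phase electronic energy. The calculation gives a climb of 6.2 kcal/mol to the saddle point for molecule A. A single starting conformer stands behind each barrier. Counted from the start, the final form of molecule A is 1.0 kcal/mol higher. The same profile holds a barrier of 5.2 kcal/mol for the way back of molecule A. The potential imitates ωB97M-V/def2-TZVPD.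

B: Now the indole compound. C11 and H13 of molecule B trade places: C11 is on the side of O10 in the first minimum, H13 in the second minimum. C12-N13 of molecule B is 1.37 Å in the first minimum, 1.45 Å in the transition structure and 1.38 Å in the second minimum. The group joined through C15-C12 of molecule B turns as well, and the group joined through N13-C11 of molecule B turns as well. Its profile has a saddle point 15.4 kcal/mol above the start for molecule B. The end of molecule B lies 3.4 kcal/mol above the start.

A: From molecule A to molecule B the barrier goes up by 9.2 kcal/mol.

B: The furan and the methylene arm sit on different carbonyl carbons, and the ring on each nitrogen differs too. These are different molecules, so a gap in barrier need not come from the axis alone.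

A: A last caution concerns the route. A single saddle point was computed per molecule, and more may exist.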